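The bonds to be made and broken are read off the labelled reaction `[CH:9]#[N+:1][NH-:7].CC(=O)N(C)[C:4](C)=[CH2:3]>>CC(=O)N(C)[C@@:4]1(C)[NH:7][N:1]=[CH:9][CH2:3]1`. As drawn, from left to right, this step is a 1,3-dipolar cycloaddition of a nitrile imine to an alkene. Two bonds form, C9-C3 and N7-C4, and no bond breaks outright. One molecule, `[CH:9]#[N+:1][NH-:7]`, is a chain of three heavy atoms. C9 carries one hydrogen and is joined by a triple bond to N1, and N1 is joined by a single bond to N7, which also carries one hydrogen. As drawn, N1 bears a positive formal charge and N7 a negative one, and the molecule is neutral overall. Each end of this chain has hydrogen as its sole substituent. The other molecule, `CC(=O)N(C)[C:4](C)=[CH2:3]`, has a carbon-carbon double bond between C3 and C4. C3 is a methylene end with two hydrogens. C4 carries a methyl group and an amide nitrogen, and that nitrogen bears a methyl group and an acetyl group. The amide group takes part in none of the bond changes. The new bonds join C9 to the methylene end C3 and N7 to C4, the carbon that bears the amide nitrogen. C9-N1 drops to a double bond, and C3-C4 drops to a single bond. At the saddle point the reacting atoms form a ring of five atoms. The product `CC(=O)N(C)[C@@:4]1(C)[NH:7][N:1]=[CH:9][CH2:3]1` holds a new five-membered ring with no formal charges, and its C4 is a stereocentre bearing N7, C3, the methyl group and the amide nitrogen. Both barriers are electronic energies in the gas phase, counted from the separated molecules, on geometries from B3LYP-D3(BJ)/def2-SVP. From M06-2X/def2-TZVP to ωB97M-V/def2-TZVP this step's barrier goes from 10.8 kcal/mol to 10.4 kcal/mol: by -0.4 kcal/mol. Of its class 173 steps are computed alike: for them that move has a median of -1.2 kcal/mol, and eight of ten lie between -1.7 kcal/mol and -0.7 kcal/mol: this step lies over the upper end of that span. For a next step of this class computed alike: add the class's median to the barrier at M06-2X/def2-TZVP and allow for 0.5 kcal/mol: so near the sum came to the barrier at ωB97M-V/def2-TZVP in eight of ten or more of these steps. This step's own sum, 9.6 kcal/mol, misses its barrier at ωB97M-V/def2-TZVP by 0.8 kcal/mol: more than the allowance.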